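Let us put on the board what the forecaster could see: the two drawn molecules, the product, the list of bonds that change, and the question. What it could not see is any computed number. We draw the reaction as `Br[c:2]1o[cH:3][cH:7][cH:6]1.C[C:1](C=O)=[CH2:5]>>C[C@@:1]1(C=O)[C@:2]2(Br)O[C@@H:3]([CH:7]=[CH:6]2)[CH2:5]1`. For names, partner A is `Br[c:2]1[cH:6][cH:7][cH:3]o1`, which bears C2, C3, C6 and C7, and partner B is `[CH2:5]=[C:1](C)C=O`, which bears C1 and C5. Read from the drawing, C2 bears the bromine and sits next to the ring oxygen, and C3 sits on the other side of that oxygen with a hydrogen. C1 bears the methyl group and the aldehyde group, and C5 is the methylene end. The bonds C2-C1 and C3-C5 form, and the reacting atoms make a ring of six atoms.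

Now the reasoning from the structures alone. The forecaster reasoned that the oxygen-bearing ring would have to give up its cyclic stabilisation on the way. It also thought that joining two molecules in the gas phase would carry the whole entropic cost, so it expected a steep barrier in free energy. For C3-C5 the forecaster argued that the ring carbon beside the oxygen and the open methylene end should be an electronically matched and unencumbered pair, so that this contact should be short at the saddle point. For C2-C1 the forecaster pictured two substituted carbons meeting, one with bromine and one becoming quaternary, and it expected this contact to stay long. Weighing the short contact against the long contact, the forecaster judged that the transition state would be central overall.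

We turn to the optimised saddle point, starting with its geometry. The substituted pair appears with C2-C1 measuring 2.61 Å at the transition state. The forecast of 2.60 Å for C2-C1 was 0.01 Å too short, which counts as a hit. At the other end of the six-atom ring we find C3-C5 measuring 1.88 Å. For this contact, the forecast of 2.05 Å for C3-C5 was 0.17 Å too long.

How far have the two bonds come in terms of bond order? A word on definitions: the charges are IAO charges and the bond orders are of Wiberg's kind, in the IAO basis, at B3LYP-D3(BJ)/def2-SVP. In these terms C2-C1 has covered 22% of the way to its product bond order at the transition state, and C3-C5 has covered 59% of the way to its product bond order. Across the pair, the two forming bonds have made 41% of their change in bond order on average. On the position of the saddle point along the path: the blind forecast that the transition state would be central holds: this is a central transition state.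

What remains on the board is the height. We fix the convention once: the level is ωB97M-V/def2-TZVP//B3LYP-D3(BJ)/def2-SVP in the gas phase and the energies are given in free energy (low modes after Grimme, 1 atm), unless something else is named; a barrier is counted from the separated molecules. This step's numbers are for its exo transition state, which lies above the endo one. If we take the climb apart into its pieces, the 18.1 kcal/mol of electronic energy to distort partner A, the 16.0 kcal/mol of electronic energy to distort partner B and the electronic interaction energy of -17.3 kcal/mol between them add up to the barrier of 16.8 kcal/mol in electronic energy above the separated molecules at B3LYP-D3(BJ)/def2-SVP in the gas phase. The quantity that was asked for comes out as a 37.6 kcal/mol barrier in free energy (low modes after Grimme, 1 atm) above the separated molecules at ωB97M-V/def2-TZVP//B3LYP-D3(BJ)/def2-SVP in the gas phase. Set against that number, the blind forecast of 31.0 kcal/mol for the barrier in free energy (low modes after Grimme, 1 atm) above the separated molecules at ωB97M-V/def2-TZVP//B3LYP-D3(BJ)/def2-SVP in the gas phase was 6.6 kcal/mol too low.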